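The bonds that have to break in `COCc1ccccc1-[c:5]1[n:8][n:2][n:6](C)[n:4]1>>COCc1ccccc1[C:5]#[N+:4][N-:6]C.[N:8]#[N:2]` are C5-N8 and N6-N2, and the bonds whose order changes are C5-N4 and N2-N8. As drawn, from left to right, this step is a loss of dinitrogen from a 2,5-disubstituted tetrazole to a nitrile imine. The reactant is a single molecule with two rings joined by one carbon-carbon bond. One ring is the tetrazole: five atoms in the sequence C5, N8, N2, N6, N4, with N4 closing back onto C5, which makes one carbon and four nitrogens. The other ring is a benzene ring, attached to C5 through one of its six carbons. The benzene carbon next to that attachment point bears a methoxymethyl group, a methylene linked to an oxygen that carries a methyl group. In the tetrazole, C5 bears the aryl group and N6 bears a methyl group, while N8, N2 and N4 carry no substituent. C5-N8 breaks and N6-N2 breaks, and these two cuts lie on either side of the neighbouring pair N8 and N2. That pair leaves the ring as one unit, and one molecule becomes two. The three ring atoms that remain, C5, N4 and N6, form an open chain with the aryl group at one end and the methyl group at the other. No bond forms between atoms that are unbonded in the reactant: the two bonds whose order changes join atoms that are already neighbours in the ring. The benzene ring and the methoxymethyl group pass into the product with all their bonds as drawn in the reactant. New in the products are the triple bond C5-N4, with a formal positive charge on N4 and a formal negative charge on N6, and the triple bond N2-N8 of free dinitrogen. Both barriers count from the reactant at its lowest located minimum, at B3LYP-D3(BJ)/def2-SVP, with geometries and harmonic frequencies of that level, as an ideal gas at 298.15 K and 1 atm; in this class one molecule passes through the saddle point. From electronic to Gibbs free energy a barrier adds three changes: zero-point energy, thermal enthalpy, and entropy times minus the temperature. This reaction's barrier: 43.8 kcal/mol in electronic energy, 39.1 kcal/mol in free energy; the correction is -4.7 kcal/mol. The entropy term alone comes to -1.7 kcal/mol: a single molecule keeps its translation and nearly all its rotation on the way to the saddle point. Over 197 counted reactions of the class: a median of -4.7 kcal/mol, -5.0 kcal/mol to -4.1 kcal/mol for four in five; here it lies inside that range. Taking 4.7 kcal/mol off the electronic barrier of each of these reactions gave the one in free energy to within 0.6 kcal/mol in at least four cases in five: the margin to keep. Here: 39.1 kcal/mol with the median correction, 39.1 kcal/mol by the calculation: 0.0 kcal/mol apart, inside the margin.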